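`C/[N+:4]([CH2-:6])=[CH:5]/C.C/[CH:1]=[CH:9]/CC#N`

Two bonds have to be made here, C5-C1 and C6-C9, and the reaction as drawn is `C/[N+:4]([CH2-:6])=[CH:5]/C.C/[CH:1]=[CH:9]/CC#N>>C[N:4]1[CH2:6][C@@H:9](CC#N)[C@H:1](C)[C@@H:5]1C`. Nothing comes apart completely: C5-N4 drops to a single bond, and C1-C9 drops to a single bond. The step drawn here, read from left to right, is a 1,3-dipolar cycloaddition of an azomethine ylide to an alkene.

Take the partners one at a time. The first, `[CH2-:6]/[N+:4](C)=[CH:5]\C`, is the azomethine ylide: N4 carries a methyl group and a formal positive charge, C5 carries a methyl group and is double-bonded to N4, and C6 is a methylene end with a formal negative charge. The second, `C/[CH:1]=[CH:9]/CC#N`, is the alkene: C1 carries a methyl group, and C9 carries a methylene that bears the cyano group. Each alkene carbon gets one new partner, with C1 joined to C5 and C9 joined to C6. The product, `C[C@H:1]1[C@H:9](CC#N)[CH2:6][N:4](C)[C@H:5]1C`, is a five-membered ring with one nitrogen and four carbons. N4 is neutral there and keeps its methyl group. A chemist planning this ring wants to know how high the climb is and how the two new bonds share out the work.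

For what comes next, the level is B3LYP-D3(BJ)/def2-SVP in the gas phase, the energies are given in electronic energy and a barrier is counted from the complex of the two partners, unless something else is named. The bond orders are of Wiberg's kind, in the IAO basis.

Look at the gaps between C5 and C1 and between C6 and C9: the point at 1% of the stretch of the path in which the bonds change has an electronic energy at B3LYP-D3(BJ)/def2-SVP in the gas phase of 2.4 kcal/mol above the complex of the two partners, with 2.96 Å for C5-C1 (bond order 0.06), 2.97 Å for C6-C9 (0.06).

Where does the transition state lie? 42% of the stretch of the path in which the bonds change lies before the transition state. Early or late is judged here by the bond orders: on average the two forming bonds have come 26% of their way at the transition state (early under 40%, late over 60%), which makes it early; the place on the way, in per cent of the stretch, is a second measure.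

How high is that point? The calculation puts the climb at a 6.4 kcal/mol barrier at B3LYP-D3(BJ)/def2-SVP in the gas phase, in electronic energy, above the complex of the two partners. Beside it stands an 8.6 kcal/mol barrier at ωB97M-V/def2-TZVP//B3LYP-D3(BJ)/def2-SVP in the gas phase, in electronic energy, above the complex of the two partners.

Which of the two new bonds has come further at the transition state? C5-C1 and C6-C9 are about equally far along at the transition state.

And along the whole stretch, do the two bonds change together or one after the other? Along the path C6-C9 and C5-C1 change together. Along the path the bonds change in one stage. C5-C1 is half changed at 58% of the stretch of the path in which the bonds change, and C6-C9 is half changed at 58% of that stretch.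

Turn now to C5-C1 and C6-C9 once more: the point at 99% of the stretch of the path in which the bonds change has an electronic energy at B3LYP-D3(BJ)/def2-SVP in the gas phase of 41.7 kcal/mol below the complex of the two partners, with 1.72 Å for C5-C1 (bond order 0.91), 1.70 Å for C6-C9 (0.92).

The point at 99% of that stretch is not the path's end: its energy stands 14.6 kcal/mol above the minimum at the product end of the path. The step has a reaction energy of -56.3 kcal/mol at B3LYP-D3(BJ)/def2-SVP in the gas phase, in electronic energy, between the minima at the two ends of the path.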